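Student: What happens in this step, `[CH:7](COc1[c:5]c(CC2CCCCC2)nn1-c1ccccn1)=[CH2:2]>>c12OC[CH:7][CH2:2][c:5]2c(nn1-c1ncccc1)CC1CCCCC1`, and how high is its barrier?

Tutor: Begin with the bonds. One bond has to form, C2-C5, and none has to break as drawn. C2-C7 becomes single. In the reactant, C5 is the ring carbon that carries the unpaired electron, and C2 is the terminal methylene of the allyl group. In the product, C7 carries the unpaired electron.

Now look at the neighbours. C5 belongs to a five-membered ring with two adjacent nitrogens. One ring carbon beside C5 bears the oxygen that carries the allyl group, and the other bears the cyclohexylmethyl group. A pyridine ring stands on the ring nitrogen beside the oxygen-bearing carbon. The new ring runs through C5, the oxygen-bearing carbon, the oxygen, a methylene, C7 and C2.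

This is a six-membered ring closure by an aryl radical onto an allyl group.

Two questions are open. How far apart are C2 and C5 at the saddle point? And what length does C2-C7 have there? The calculation places C2-C5 at 2.41 Å at the transition state, with a C2-C7 distance of 1.34 Å at the transition state. Beside that stands C2-C7 at 1.32 Å in the path's first minimum. For the two bonds of the new ring, the computed structure shows C2-C7 at 1.49 Å at the path's product end and C2-C5 at 1.50 Å at the end of the path.

What remains is the energy: how large is the barrier, and where does the step finish?

OrbMol v2 (a neural network potential) produced geometries and energies. Here values are gas-phase electronic energy, counted from the minimum on the reactant side. This step has a 3.7 kcal/mol barrier. It carries a reaction energy of -46.2 kcal/mol, from one end of the path to the other. The barrier belongs to one starting conformer. The potential imitates ωB97M-V/def2-TZVPD.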